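`COC(=O)C[C@:6]12O[C@H:5]([CH:1]=[CH:3]1)[C:9](C(F)(F)F)=[C:7]2C(F)(F)F>>COC(=O)C[c:6]1o[cH:5][c:9](C(F)(F)F)[c:7]1C(F)(F)F.[CH:3]#[CH:1]`

`FC(F)(F)[C:9]1=[C:7](C(F)(F)F)[C@@:6]2(c3cccc(Cl)c3)O[C@@H:5]1[CH:1]=[CH:3]2>>FC(F)(F)[c:9]1[c:7](C(F)(F)F)[c:6](-c2cccc(Cl)c2)o[cH:5]1.[CH:3]#[CH:1]`

The two reactions drawn here belong to one class: read from left to right, each is a retro-Diels-Alder loss of an alkyne from a 7-oxanorbornadiene to a furan.

The (methoxycarbonyl)methyl member and the 3-chlorophenyl member share one bicyclic skeleton: a six-membered carbon ring, C6, C3, C1, C5, C9 and C7, bridged across C6 and C5 by an oxygen atom. Each of the two ring double bonds joins two ring atoms on one side of this bridge: C1-C3 carries two hydrogens, one on each carbon, and C7-C9 carries two trifluoromethyl groups, one on each carbon. In both reactions, two bonds break, C6-C3 and C5-C1, and no bond forms between atoms that were apart. As drawn, C6-C7 and C9-C5 each rise to a double bond, and C7-C9 drops to a single bond. C1-C3, a double bond in the reactant, is drawn as the triple bond of ethyne, which leaves as one product. The other product is a furan whose ring holds the oxygen atom, C6, C7, C9 and C5.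

The one group that is changed stands on C6, a bridgehead atom and one end of the breaking bond C6-C3, and it stays on C6 in the furan. C5, the other bridgehead, bears a hydrogen in both reactions. In the (methoxycarbonyl)methyl member, a methylene carbon links C6 to the methyl ester. In the 3-chlorophenyl member, a benzene ring is bonded directly to C6, with chlorine in the meta position to that bond.

Both members' barriers are counted from the reactant at its lowest located minimum; the energies in both media rest on the geometries optimised in the gas phase; two barriers that lie 1.0 kcal/mol or less apart count as too close to call; the numbers compared are electronic energies at B3LYP-D3(BJ)/def2-SVP.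

The (methoxycarbonyl)methyl member's barrier stands at 36.2 kcal/mol and the 3-chlorophenyl member's at 34.0 kcal/mol in the gas phase; the 3-chlorophenyl member's is the lower by 2.2 kcal/mol.

In a conductor-like polarizable continuum model of toluene the calculation gives 36.1 kcal/mol for the (methoxycarbonyl)methyl member and 34.1 kcal/mol for the 3-chlorophenyl member: the 3-chlorophenyl member has the lower one, by 2.0 kcal/mol.

The (methoxycarbonyl)methyl member's barrier moves by -0.1 kcal/mol from the gas phase to the conductor-like model of toluene, the 3-chlorophenyl member's by +0.1 kcal/mol; the gap, the 3-chlorophenyl member's barrier less the (methoxycarbonyl)methyl member's, goes from -2.2 kcal/mol to -2.0 kcal/mol: a move of 0.2 kcal/mol.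

Over 202 counted pairs, made of 157 reactions of this class, 0.1 kcal/mol is the median size of a barrier's move and 0.1 kcal/mol that of a gap's; eight of ten gaps move by 0.2 kcal/mol or less; of the 95 pairs whose gap is called in the gas phase, the order is kept in the conductor-like model of toluene by 93, turned round by none and too close to call for 2; this pair is one of those counted.

As for a further pair of this class, the gap in the conductor-like model of toluene is usually found within 0.2 kcal/mol of the gap in the gas phase; a single barrier moves no further here than a gap: 0.1 kcal/mol in the median against 0.1 kcal/mol; what is counted is how the change of medium carries through a pair, not the error of the continuum model.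

Here the gap moves by 0.2 kcal/mol and so lies within the 0.2 kcal/mol that eight of ten keep; the order of the two holds, with the 3-chlorophenyl member the lower in the gas phase as in the conductor-like model of toluene.

How often such an estimate holds was counted on some computed cases of the class; for further cases it may hold less often.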